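The groups on the reacting atoms can be read straight off the drawing of the step: `[H]/[N:2]=[NH+:8]\[CH-:3]N.[CH4:7]>>N[CH:3]([NH:8][NH2:2])[CH3:7]`. In this step, as in every member of its class, a carbon-carbon bond forms, a hydrogen-nitrogen bond forms, a carbon-hydrogen bond breaks and a nitrogen-nitrogen double bond becomes a single bond; the members are steps that start from two molecules, all from a public data set and recomputed here. For the class it counts which bonds change and which of them share an atom, nothing else in the molecules; no member has more than 9 non-hydrogen atoms. One molecule, `[H]/[N:2]=[NH+:8]\[CH-:3]N`, is an open chain of four heavy atoms: an amino nitrogen, then C3, N8 and N2. Of its reacting atoms, C3 carries the amino group, one hydrogen and the formal negative charge. Next along, N8 carries one hydrogen and the formal positive charge, and N2 at the chain end carries one hydrogen. The other molecule, `[CH4:7]`, is methane, with C7 as its carbon and H7 as the hydrogen it hands over. C7-H7 breaks and N2-H7 forms, which puts H7 on the chain-end nitrogen. C3-C7 forms, joining the methane carbon to the carbon with the amino group. N8-N2 drops to a single bond. At the saddle point the reacting atoms form a ring of five atoms: C3, C7, H7, N2 and N8. The product, `N[CH:3]([NH:8][NH2:2])[CH3:7]`, carries no formal charge: C3 now bears a methyl group as well as the amino group and its hydrogen, N8 bears one hydrogen, and N2 bears two. Both barriers are electronic energies in the gas phase, counted from the separated molecules, on geometries from B3LYP-D3(BJ)/def2-SVP. 35.2 kcal/mol at B3LYP/def2-SVP, 31.4 kcal/mol at B3LYP-D3(BJ)/def2-SVP: this step's barrier moves by -3.8 kcal/mol between the two. Its class, 44 steps computed alike, has a median of -5.6 kcal/mol for that change, with eight of ten from -6.8 kcal/mol to -4.4 kcal/mol: this step lies over the upper end of that span. Take the barrier at B3LYP/def2-SVP of a next step computed alike and add the median of its class; the barrier at B3LYP-D3(BJ)/def2-SVP should lie within 1.2 kcal/mol of that: in the class itself that held for eight of ten or more of the steps. Taken as it is, this step's barrier at B3LYP/def2-SVP misses the one at B3LYP-D3(BJ)/def2-SVP by 3.8 kcal/mol; with the median added it reads 29.6 kcal/mol and misses by 1.8 kcal/mol: outside the allowance. This step belongs to the 44 steps counted.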